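I start at the fork. There is one structure, `C=CCCC(=C)OCC`, and two paths lead out of it to the same product side, `C=CCCC(=C)OCC`. I write the change with its labels: `CCO[C:9]([CH2:6][CH2:5][CH:1]=[CH2:8])=[CH2:3]>>CCO[C:9](=[CH2:6])[CH2:3][CH2:8][CH:1]=[CH2:5]`.

I read the structure atom by atom. C9 carries the ethoxy group and the methylene end C3. C6 and C5 form the chain from C9 to C1, and the double bond of C1 runs to C8. Now the bonds. C8-C3 forms. C5-C6 breaks. C1-C5 rises to a double bond, and so does C6-C9. C8-C1 drops to a single bond, and so does C9-C3. The plain structure of the product is that of the reactant; only the labels show the shift.

This list of bonds is the same on both paths. What differs is the name. At the transition state the reacting atoms form a ring of six atoms, a boat on one path and a chair on the other.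

Three things are open. How far has each changing bond come at each transition state? How high is each barrier, counted from the shared reactant? What sets the two transition states apart?

I take the boat now. I need a yardstick for bond change. The bond orders are of Wiberg's kind, in the IAO basis, at B3LYP-D3(BJ)/def2-SVP. I look at the new bond on this path. C8-C3 has covered 43% of the way to its product bond order at the boat transition state. Now the bond that breaks. C5-C6 has covered 52% of the way to its product bond order.

This transition state needs a height, and a height needs a convention. Unless something else is named, an energy here is an electronic energy at ωB97M-V/def2-TZVP on geometries from B3LYP-D3(BJ)/def2-SVP in the gas phase, and a barrier is counted from the reactant at its lowest located minimum. For the boat, the calculation arrives at a barrier on the boat path of 40.9 kcal/mol in electronic energy above the reactant at its lowest located minimum at B3LYP-D3(BJ)/def2-SVP in the gas phase.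

On to the chair, with the same two bonds and the same question. C8-C3 has covered 50% of the way to its product bond order at the chair transition state. I check the breaking bond too. C5-C6 has covered 46% of the way to its product bond order. The height of this transition state comes to a barrier on the chair path of 35.8 kcal/mol in electronic energy above the reactant at its lowest located minimum at B3LYP-D3(BJ)/def2-SVP in the gas phase.

Both paths are traced, and I set them against each other. The chair path is favoured over the boat path, of the paths computed. For the size of the gap, from the chair path to the boat path the barrier in electronic energy above the reactant at its lowest located minimum at ωB97M-V/def2-TZVP//B3LYP-D3(BJ)/def2-SVP in the gas phase goes up by 5.7 kcal/mol, from 41.0 kcal/mol to 46.7 kcal/mol.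

What differs between the two transition states? I begin with the overall progress of the two bonds. The mean share of their change in bond order that the two forming and breaking bonds have made at the chair transition state, 48%, and that at the boat transition state, 48%, are about the same. Then I take the forming bond alone. The share of its change in bond order that C8-C3 has made at the chair transition state, 50%, is larger than that at the boat transition state, 43%. The breaking bond comes next. The share of its change in bond order that C5-C6 has made at the chair transition state, 46%, is smaller than that at the boat transition state, 52%.

How evenly do the two changes run at each saddle point? The synchronicity at the boat transition state, 0.90, is smaller than that at the chair transition state, 0.96. Where on its path does each saddle point stand? The transition state is central in both paths. And what of the energy between the two sides of the reaction? The reaction energy in electronic energy between the separate, relaxed molecules of the two sides at ωB97M-V/def2-TZVP//B3LYP-D3(BJ)/def2-SVP in the gas phase on the chair path, -0.1 kcal/mol, and that on the boat path, 0.0 kcal/mol, are about the same.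

One comparison of the two heights remains, with the pair I noted on the way. The barrier in electronic energy above the reactant at its lowest located minimum at B3LYP-D3(BJ)/def2-SVP in the gas phase on the boat path, 40.9 kcal/mol, is higher than that on the chair path, 35.8 kcal/mol.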